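The reactant `CC(C)(C)[C:5](/[CH:9]=[N:1]/C)=[N+:6]=[N-:8]` carries a tert-butyl group on C5, the carbon of its diazo group, and a methyl group on N1, the imine nitrogen. Between these two centres stands C9, a carbon bearing one hydrogen, joined to C5 by a single bond and to N1 by a double bond. The far end of the chain is N8, the terminal nitrogen of the diazo group, which bears no substituent and carries the formal negative charge; the formal positive charge lies on N6, the central nitrogen. The product is `CC(C)(C)[c:5]1[cH:9][n:1](C)[n:8][n:6]1`. As drawn, from left to right, this step is a ring closure of an alpha-diazoimine to a 1,2,3-triazole. N1-N8 is the one new bond, and it joins the methyl-bearing nitrogen to the terminal nitrogen of the former diazo group. The ring of the product has five atoms, three of them nitrogen. No connection between the labelled atoms is lost in the drawing. The product is drawn with no formal charges, so the separated charges of the diazo group are gone. N1-C9 and C5-N6 drop to single bonds, and C9-C5 gains double-bond character.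

Everything here is at B3LYP-D3(BJ)/def2-SVP in the gas phase, the geometries and harmonic frequencies too; for both reaction energies the reactant side's energy is taken off the product side's: a difference between the reactant and the product, each at its lowest located minimum; throughout this class one molecule becomes another. In electronic energy the reaction energy is -23.2 kcal/mol, with zero-point energy -21.2 kcal/mol: this step's correction comes to +2.0 kcal/mol. Zero-point energy is what vibrations hold even at absolute zero; as many molecules leave as entered, and what changes is how stiff the vibrations are. Over 14,077 computed steps of every class in which one molecule becomes another (up to 26 non-hydrogen atoms), the corrections have their median at 0.0 kcal/mol; -0.9 kcal/mol to +1.8 kcal/mol holds four in five; so a step of no known class is estimated by its electronic reaction energy unchanged, with 1.8 kcal/mol as the margin. For the 92 steps counted in this class alone the correction has a median of +2.1 kcal/mol and spans +1.8 kcal/mol to +2.5 kcal/mol in four cases of five; this step lies inside that range. On a further step of the class the estimate of the reaction energy with zero-point energy is its electronic reaction energy plus 2.1 kcal/mol, give or take 0.4 kcal/mol, as far as that range reaches from the median; such a margin covers the correction alone and says nothing of how accurate either reaction energy is. This step by the coarser rule: -23.2 kcal/mol unchanged, against -21.2 kcal/mol from the calculation, a gap of 2.0 kcal/mol, outside that rule's margin of 1.8 kcal/mol. The class's rule on this step: -23.2 kcal/mol plus 2.1 kcal/mol gives -21.1 kcal/mol, 0.1 kcal/mol from the computed -21.2 kcal/mol, inside the class's margin of 0.4 kcal/mol; the nearer estimate is the class's.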